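`COC(OC)/[C:9](=[CH:7]/[O:4][C:6](C)=O)[C:3](C)=[O:5]`

Question: what does the acetyl group on oxygen do in this step, and how high is the barrier?

In the reactant, C9 carries a dimethoxymethyl group, a ketone group whose carbon is C3 and whose oxygen is O5, and a double bond to C7. Besides O5, C3 bears a methyl group. C7 bears one hydrogen and O4, and O4 in turn carries C6, the carbon of an acetyl group with its own methyl and carbonyl oxygen. The unit at C7 is thus the acetate of an enol. The double bond between C9 and C7 places O4 on the same side as C3 and the dimethoxymethyl group on the opposite side.

The step as drawn is `COC(OC)/[C:9](=[CH:7]/[O:4][C:6](C)=O)[C:3](C)=[O:5]>>COC(OC)/[C:9]([CH:7]=[O:4])=[C:3](\C)[O:5][C:6](C)=O`.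

Reading from left to right, C6 has changed its oxygen: O5-C6 forms and O4-C6 breaks. The atoms O4, C7, C9, C3 and O5 make an unbroken chain, so the two oxygens are linked through three carbons, and the acetyl group passes from one end of this chain to the other. Along the chain the drawn double bonds shift by one place: C7-O4 rises to a double bond, C9-C7 drops to a single bond, C3-C9 rises to a double bond and O5-C3 drops to a single bond. C7 now belongs to an aldehyde group, and C3, with its methyl group, O5 and a double bond to C9, belongs to a new enol acetate. The two ends of the chain have traded roles. The dimethoxymethyl group on C9 has no bond on the list of changes. The structures therefore settle which bonds change, and the energy of the passage of C6 is a question for the calculation.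

No structure was relaxed in a solvent: each number there rests on single points at the gas-phase geometries and is set against the gas phase; energies are electronic, at B3LYP-D3(BJ)/def2-SVP, the barrier counted from the minimum at the reactant end of the path; 0.5 kcal/mol or less counts as about the same.

For the passage of C6 from O4 to O5 the calculation finds a barrier of 12.5 kcal/mol in the gas phase.

Acetonitrile raises the barrier by 0.1 kcal/mol in the conductor-like model and lowers it by 0.2 kcal/mol in SMD: both count as about the same as in the gas phase.

Toluene raises the barrier by 0.1 kcal/mol in the conductor-like model and lowers it by 0.2 kcal/mol in SMD: both count as about the same as in the gas phase.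

Acetonitrile and toluene leave the barrier about where the other does, 0.0 kcal/mol apart, both in the conductor-like model.

The charges are IAO charges.

The labelled atoms as drawn are the ketone carbon C3, its oxygen O5, the ester oxygen O4, the acetyl carbon C6 and the two alkene carbons C7 and C9; at them O5-C6 forms, O4-C6 breaks, C3-C9 rises to a double bond, C7-O4 rises to a double bond, O5-C3 drops to a single bond and C9-C7 drops to a single bond.

Signs aside, the labelled atoms bear 0.13 e more charge at the transition state than at the reactant end of the path.

In every 100 steps computed alike whose labelled atoms bear over 0.10 e more charge, signs aside, at the transition state, acetonitrile in the conductor-like model lowers the barrier in 62, raises it in 17 and leaves it about the same in 21: this step belongs to the 21 with about the same barrier; in SMD acetonitrile leaves this step's barrier about the same.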